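Two benzene rings joined by a single bond, a trifluoromethyl group on one of them and an isocyano group on the other: that is the whole of the starting molecule, and the reaction runs as drawn in `FC(F)(F)c1cccc(-c2cc[c:5]([N+:3]#[C-:8])cc2)c1>>FC(F)(F)c1cccc(-c2cc[c:5]([C:8]#[N:3])cc2)c1`. As drawn, from left to right, this step is a rearrangement of an isocyanide to a nitrile.

Three atoms take part: the ring carbon C5, and N3 and C8 of the isocyano group. In the reactant C5 is bonded to N3, and C8 stands at the end of the group with nothing else attached to it. As drawn, N3 carries a formal plus charge, C8 carries a formal minus charge, and a triple bond joins the two. On either side of C5 sits a ring carbon bearing a hydrogen, and neither of these neighbours has a substituent. The link to the second ring stands on the ring carbon para to C5. On the second ring, the trifluoromethyl group stands meta to that link. Neither the link nor the trifluoromethyl group is attached to a reacting atom.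

Reactant and product hold the same atoms, and the change is confined to the isocyano group and its ring carbon. C5-N3 breaks and C5-C8 forms. The triple bond is drawn on both sides of the arrow, no hydrogen changes place, and both benzene rings remain. What is new in the product is a cyano group: C5 now bears C8, C8 bears a triple bond to N3, N3 is the end atom, and the two formal charges are gone.

The geometries come from B3LYP-D3(BJ)/def2-SVP; the barriers, electronic energies in the gas phase, count from the reactant at its lowest located minimum. This step's barrier is 42.0 kcal/mol at B3LYP-D3(BJ)/def2-SVP and 39.3 kcal/mol at B3LYP-D3(BJ)/def2-TZVP: it moves by -2.7 kcal/mol. For that change the class's median is -2.8 kcal/mol over 192 steps computed alike; eight of ten lie between -3.4 kcal/mol and -2.5 kcal/mol; this step lies inside that span. A next step of this class computed alike: its barrier at B3LYP-D3(BJ)/def2-SVP plus the class's median, give or take 0.6 kcal/mol, is what to expect at B3LYP-D3(BJ)/def2-TZVP: it held in eight of ten or more of these steps. This step's own sum, 39.2 kcal/mol, misses its barrier at B3LYP-D3(BJ)/def2-TZVP by 0.1 kcal/mol: within the allowance.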